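Read from its structures, the step is `Cc1cc(Cl)c[n:8]c1.Clc1ccc([C:9](=[O:3])[O:5][OH:2])cc1>>Cc1cc(Cl)c[n+:8]([O-:2])c1.Clc1ccc([C:9]([OH:3])=[O:5])cc1`. The step drawn here, read from left to right, is an oxidation of a pyridine at nitrogen to its N-oxide by a peracid. The reacting atom of the pyridine is N8, a nitrogen of a six-membered ring that carries no substituent and has a ring carbon bearing hydrogen on each side. Each of those two carbons is joined in turn to a substituted ring carbon, one bearing a methyl group and the other a chlorine atom, and a further ring carbon with its hydrogen lies between these two. In the peracid, the reacting atoms form a chain from C9: C9 carries O3 by a double bond and O5 by a single bond, O5 is joined to O2, and O2 bears H2. C9 also carries a benzene ring with a chlorine atom in the position opposite to C9. Two bonds form and two break. N8-O2 forms and O2-O5 breaks, so O2 passes from the peracid to the pyridine. H2 changes partner in the same step: O2-H2 breaks and H2-O3 forms. At C9, C9-O3 drops to a single bond and O5-C9 rises to a double bond. In the first product, N8 bears a formal positive charge and the new oxygen O2 a formal negative charge; the second product is a carboxylic acid, with the former H2 now on O3. The geometries come from B3LYP-D3(BJ)/def2-SVP; the barriers, electronic energies in the gas phase, count from the separated molecules. Between M06-2X/def2-TZVP and ωB97M-V/def2-TZVP this step's barrier moves by -4.0 kcal/mol: from 25.3 kcal/mol to 21.3 kcal/mol. In its class the 58 steps computed alike have a median move of -3.8 kcal/mol; the middle eight tenths reach from -4.0 kcal/mol to -3.6 kcal/mol: this step lies at the lower edge of that span. Take what M06-2X/def2-TZVP gives for the barrier of a next step computed alike, add the class's median, and the result estimates the ωB97M-V/def2-TZVP barrier within an allowance of 0.2 kcal/mol: in the class itself that held for eight of ten or more of the steps. Taken as it is, this step's barrier at M06-2X/def2-TZVP misses the one at ωB97M-V/def2-TZVP by 4.0 kcal/mol; counting the median in, the sum is 21.5 kcal/mol, the distance 0.2 kcal/mol: within the allowance. This step is not among the 58 steps counted.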